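Question: for the rearrangement `C1COC(/[CH:1]=[CH:3]\[CH2:7][O:2][CH:5]=[CH2:6])O1>>C1COC([C@H:1]([CH2:6][CH:5]=[O:2])[CH:3]=[CH2:7])O1`, how high is the barrier at each of the levels applied to the optimised structures, and by how much does each differ from the level of the geometry?

At the saddle point the reacting atoms C1, C3, C7, O2, C5 and C6 form a ring of six atoms, in a chair shape. The reactant `[CH2:6]=[CH:5][O:2][CH2:7]/[CH:3]=[CH:1]\C1OCCO1` carries these atoms as an open chain: the vinyl group C6-C5 is bound through O2 to the methylene carbon C7, and C7 is attached to the alkene C3-C1, whose carbon C1 bears the dioxolane ring. To reach the product `[CH2:7]=[CH:3][C@@H:1]([CH2:6][CH:5]=[O:2])C1OCCO1`, C6-C1 forms and O2-C7 breaks. Around the ring the remaining bonds trade places. C5-O2 rises to a double bond, giving the aldehyde, and C7-C3 rises to a double bond, giving the new vinyl group. C6-C5 drops to a single bond, and C3-C1 drops to a single bond. The dioxolane ring takes no part in the bond changes, and C1 becomes a stereocentre.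

The saddle point and the minima on both sides were optimised at B3LYP-D3(BJ)/def2-SVP; each other level is a single point on those structures. What does the climb cost at the geometry's own level, and what do the other levels make of it? A convention is needed before any energy: unless something else is named, an energy here is an electronic energy at B3LYP-D3(BJ)/def2-SVP in the gas phase, and a barrier is counted from the reactant at its lowest located minimum. For the climb from the open chain to the chair, the calculation gives a barrier of 28.5 kcal/mol in electronic energy above the reactant at its lowest located minimum at B3LYP-D3(BJ)/def2-SVP in the gas phase. Next in the series stands a barrier of 33.8 kcal/mol in electronic energy above the reactant at its lowest located minimum at M06-2X/6-31G(d)//B3LYP-D3(BJ)/def2-SVP in the gas phase. With the other basis set one obtains a barrier of 33.9 kcal/mol in electronic energy above the reactant at its lowest located minimum at M06-2X/def2-TZVP//B3LYP-D3(BJ)/def2-SVP in the gas phase. The remaining single points yield a barrier of 35.1 kcal/mol in electronic energy above the reactant at its lowest located minimum at ωB97X-D/def2-SVP//B3LYP-D3(BJ)/def2-SVP in the gas phase.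

What does the rearrangement return once the aldehyde is made? The computed balance at the geometry's own level is a -21.7 kcal/mol reaction energy in electronic energy between the separate, relaxed molecules of the two sides at B3LYP-D3(BJ)/def2-SVP in the gas phase. The single points then give a -21.3 kcal/mol reaction energy in electronic energy between the separate, relaxed molecules of the two sides at M06-2X/6-31G(d)//B3LYP-D3(BJ)/def2-SVP in the gas phase and a -19.5 kcal/mol reaction energy in electronic energy between the separate, relaxed molecules of the two sides at M06-2X/def2-TZVP//B3LYP-D3(BJ)/def2-SVP in the gas phase. The last entry is a -23.2 kcal/mol reaction energy in electronic energy between the separate, relaxed molecules of the two sides at ωB97X-D/def2-SVP//B3LYP-D3(BJ)/def2-SVP in the gas phase.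

Now the shifts in the barrier, in the same order of levels. Set against B3LYP-D3(BJ)/def2-SVP, M06-2X/6-31G(d)//B3LYP-D3(BJ)/def2-SVP raises the barrier, counted from the reactant at its lowest located minimum, by 5.3 kcal/mol, both in electronic energy in the gas phase. Set against B3LYP-D3(BJ)/def2-SVP, M06-2X/def2-TZVP//B3LYP-D3(BJ)/def2-SVP raises the barrier, counted from the reactant at its lowest located minimum, by 5.4 kcal/mol, both in electronic energy in the gas phase. Set against B3LYP-D3(BJ)/def2-SVP, ωB97X-D/def2-SVP//B3LYP-D3(BJ)/def2-SVP raises the barrier, counted from the reactant at its lowest located minimum, by 6.7 kcal/mol, both in electronic energy in the gas phase.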